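`C1CC1[N+:5](=[CH2:4])[O-:9].C1[CH:1]=[CH:7]1`

Note to self on the bonds. C4-C1 forms and O9-C7 forms; those are the only new bonds. Nothing breaks outright. In the drawing, C4-N5 drops to a single bond and C1-C7 drops to a single bond.

The whole step is `C1CC1[N+:5](=[CH2:4])[O-:9].C1[CH:1]=[CH:7]1>>C1CC1[N:5]1[CH2:4][C@H:1]2C[C@H:7]2[O:9]1`. One reactant is `C1CC1[N+:5](=[CH2:4])[O-:9]`, where N5 carries a formal positive charge, O9 a formal negative charge, C4 is a methylene end, and a cyclopropyl group hangs on N5. The other reactant is `C1[CH:1]=[CH:7]1`, a three-membered ring whose double bond is C1-C7. The product `C1CC1[N:5]1[CH2:4][C@H:1]2C[C@H:7]2[O:9]1` has a new five-membered ring made of C4, N5, O9, C7 and C1. That new ring shares the C1-C7 edge with the old three-membered carbon ring, so the product is bicyclic, and the cyclopropyl group stays on N5 untouched.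

At the saddle point the reacting atoms form a ring of five atoms, and the approach is endo. The saddle point and the minima on both sides were optimised at B3LYP-D3(BJ)/def2-SVP in the gas phase. All the remaining levels are single points on those optimised structures.

Questions to keep in view. How high is the barrier at the level of the geometries? What does each single-point level give for the same saddle point? How much energy is released at each level? By how much does each barrier differ from that of the geometry level?

Convention for these notes: energies are given in electronic energy at B3LYP-D3(BJ)/def2-SVP in the gas phase, unless something else is named, and a barrier is counted from the separated molecules.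

Barriers, taken in the order of the level names. For the approach of the two molecules, the optimisation level gives a barrier of 1.9 kcal/mol in electronic energy above the separated molecules at B3LYP-D3(BJ)/def2-SVP in the gas phase. Next in line comes a barrier of 8.3 kcal/mol in electronic energy above the separated molecules at B3LYP/6-31G(d)//B3LYP-D3(BJ)/def2-SVP in the gas phase. Then the two single points with the other functional: one yields a barrier of 3.8 kcal/mol in electronic energy above the separated molecules at M06-2X/6-31G(d)//B3LYP-D3(BJ)/def2-SVP in the gas phase. With its partner I get a barrier of 5.8 kcal/mol in electronic energy above the separated molecules at M06-2X/6-311+G(d,p)//B3LYP-D3(BJ)/def2-SVP in the gas phase.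

Reaction energies, same order. Ring closure to the bicyclic product has a -55.8 kcal/mol reaction energy in electronic energy between the separate, relaxed molecules of the two sides at B3LYP-D3(BJ)/def2-SVP in the gas phase. The second entry is a -52.6 kcal/mol reaction energy in electronic energy between the separate, relaxed molecules of the two sides at B3LYP/6-31G(d)//B3LYP-D3(BJ)/def2-SVP in the gas phase. The third is a -63.2 kcal/mol reaction energy in electronic energy between the separate, relaxed molecules of the two sides at M06-2X/6-31G(d)//B3LYP-D3(BJ)/def2-SVP in the gas phase. The fourth is a -58.4 kcal/mol reaction energy in electronic energy between the separate, relaxed molecules of the two sides at M06-2X/6-311+G(d,p)//B3LYP-D3(BJ)/def2-SVP in the gas phase.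

Now the shifts against the level of the geometries, again in the same order. In electronic energy in the gas phase, the change from B3LYP-D3(BJ)/def2-SVP to B3LYP/6-31G(d)//B3LYP-D3(BJ)/def2-SVP raises the barrier, counted from the separated molecules, by 6.4 kcal/mol. In electronic energy in the gas phase, the change from B3LYP-D3(BJ)/def2-SVP to M06-2X/6-31G(d)//B3LYP-D3(BJ)/def2-SVP raises the barrier, counted from the separated molecules, by 1.9 kcal/mol. In electronic energy in the gas phase, the change from B3LYP-D3(BJ)/def2-SVP to M06-2X/6-311+G(d,p)//B3LYP-D3(BJ)/def2-SVP raises the barrier, counted from the separated molecules, by 3.9 kcal/mol.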